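`COC(OC)[C:2](=[C:7]=[O:9])[C:5](C)=[O:3].C[C:6]#[CH:10]>>COC(OC)[c:2]1[c:7](=[O:9])[c:6](C)[cH:10][o:3][c:5]1C`

`C[C:5](=[O:3])[C:2](C(F)(F)F)=[C:7]=[O:9].C[C:6]#[CH:10]>>C[c:5]1[o:3][cH:10][c:6](C)[c:7](=[O:9])[c:2]1C(F)(F)F`

Each of the two reactions drawn here, read from left to right, is a [4+2] cycloaddition of an alpha-oxoketene with an alkyne to a 4H-pyran-4-one.

The dimethoxymethyl member and the trifluoromethyl member share the same alkyne, propyne, whose C6 carries a methyl group and whose C10 carries a hydrogen. They also share the reacting frame of the ketene partner. The ketene unit runs from C2 through C7 to O9, and C2 is also bonded to C5, the carbonyl carbon of an acetyl group with its oxygen O3. In both members, two bonds form: O3-C10 and C7-C6. None breaks, and every pair of atoms bonded in the reactants stays bonded in the product. C5-C2 rises to a double bond, O3-C5 drops to a single bond, C2-C7 drops to a single bond, and C10-C6 drops to a double bond. The one group that is changed stands on C2: a dimethoxymethyl group in the dimethoxymethyl member and a trifluoromethyl group in the trifluoromethyl member. C2 forms no new bond of its own, but its bonds to C5 and C7 change order, and it stands next to C7, one end of a new bond. Each product is a pyranone with a six-membered ring containing one oxygen. The ring runs O3, C5, C2, C7, C6, C10, with O9 as the carbonyl oxygen on C7 and methyl groups on C5 and C6.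

Which barrier is the lower is said only for gaps over 1.0 kcal/mol; for either member a barrier is the height above the separated molecules; the geometries come from the gas phase for both media; the numbers compared are electronic energies at B3LYP-D3(BJ)/def2-SVP. The barriers in the gas phase are 17.9 kcal/mol for the dimethoxymethyl member and 16.4 kcal/mol for the trifluoromethyl member; the trifluoromethyl member's is the lower by 1.5 kcal/mol. The dimethoxymethyl member's barrier stands at 20.7 kcal/mol and the trifluoromethyl member's at 18.5 kcal/mol in a conductor-like polarizable continuum model of acetonitrile: the trifluoromethyl member has the lower barrier, by 2.2 kcal/mol. The change from the gas phase to the conductor-like model of acetonitrile moves the dimethoxymethyl member's barrier by +2.8 kcal/mol and the trifluoromethyl member's by +2.1 kcal/mol; the gap, the trifluoromethyl member's barrier less the dimethoxymethyl member's, goes from -1.5 kcal/mol to -2.2 kcal/mol: a move of 0.7 kcal/mol. With 301 pairs of 218 reactions of this class counted, the sizes of the moves have these medians: 2.6 kcal/mol for a barrier, 0.4 kcal/mol for a gap; for eight of ten gaps the move is 0.7 kcal/mol or less; the order that is called in the gas phase, in 196 pairs, stands in the conductor-like model of acetonitrile in 170, is turned round in 2 and is too close to call in 24; this pair is among those counted. If a further pair of this class is in question, the gap in the gas phase carries over to the conductor-like model of acetonitrile as it is, within 0.7 kcal/mol in eight cases of ten; the barriers themselves move at least twice as far: 2.6 kcal/mol in the median against 0.4 kcal/mol; what is counted is what the change of medium does to a pair's gap, not the error of the continuum model. This pair's gap moves by 0.7 kcal/mol, within the allowance of 0.7 kcal/mol; and the order stands: the lower barrier is the trifluoromethyl member's in the gas phase and in the conductor-like model of acetonitrile.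

How often such an estimate holds was counted on some computed cases of the class; for further cases it may hold less often.

B3LYP-D3(BJ)/def2-SVP puts the gas-phase barriers too low: on the same geometries ωB97M-V/def2-TZVP gives 25.5 kcal/mol for the dimethoxymethyl member and 23.8 kcal/mol for the trifluoromethyl member.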